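`CC[C:4](CC)=[CH:3][CH2:2][N:7]=[N+:5]=[N-:9]>>CC[C:4](CC)([CH:3]=[CH2:2])[N:9]=[N+:5]=[N-:7]`

`N#C[C:4](C#N)=[CH:3][CH2:2][N:7]=[N+:5]=[N-:9]>>N#C[C:4](C#N)([CH:3]=[CH2:2])[N:9]=[N+:5]=[N-:7]`

The two reactions shown share their class: either one, taken from left to right as drawn, is a [3,3]-sigmatropic shift of an allylic azide (Winstein rearrangement).

The two structures differ in one position: C4 carries two ethyl groups in the ethyl member and two cyano groups in the cyano member. On the left-hand side of each reaction stands an allylic azide, with the nitrogen chain N7, N5, N9 bonded through N7 to the methylene carbon C2, N9 as its free end, and C3 double-bonded to C4. On the right-hand side, the chain is bonded through N9 to C4, N7 is its free end, and C2 is a terminal methylene carbon double-bonded to C3. In both members the N9-C4 bond forms and the N7-C2 bond breaks, C2-C3 rises to a double bond, and C3-C4 drops to a single bond. C4 is the carbon of the new bond to N9, and the varied groups are attached directly to it on both sides. C2, the carbon of the broken bond, stands two bonds away from C4, with C3 between them.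

Lower means more negative or less positive, and a lower member is named only where the two differ by more than 1.0 kcal/mol; right-hand side less left-hand side, taken between the reactant and the product, each at its lowest located minimum: that is either member's reaction energy; structures are not part of the comparison: reactants and products are the gas-phase ones in both media; neither the kind of energy nor the level changes: each number is an electronic reaction energy at B3LYP-D3(BJ)/def2-SVP.

In the gas phase the ethyl member shows a reaction energy of -0.5 kcal/mol, the cyano member one of 14.6 kcal/mol: the ethyl member is lower in reaction energy by 15.1 kcal/mol.

The ethyl member has a reaction energy of -0.3 kcal/mol in a conductor-like polarizable continuum model of toluene, the cyano member one of 16.2 kcal/mol: the ethyl member is lower in reaction energy by 16.5 kcal/mol.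

The difference, the cyano member's reaction energy less the ethyl member's, is itself a reaction energy: that of a formal exchange, the cyano member's reaction run forwards and the ethyl member's run backwards.

The shifts from the gas phase to the conductor-like model of toluene are +0.2 kcal/mol (the ethyl member) and +1.6 kcal/mol (the cyano member): the difference goes from +15.1 kcal/mol to +16.5 kcal/mol, a change of 1.4 kcal/mol.

For 71 pairs from 50 reactions of the class, the median shift of a reaction energy is 0.4 kcal/mol in size, the median change of a difference 0.4 kcal/mol; eight in ten differences change by 0.8 kcal/mol or less; 51 pairs can be ranked in the gas phase, and in the conductor-like model of toluene the ranking is unchanged in 49, reversed in none and lost, as too close, in 2; that count includes this pair.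

Looking ahead to the next pair of this class, carry the difference in the gas phase over unchanged; eight times out of ten the difference in the conductor-like model of toluene lies within 0.8 kcal/mol of that; the lower member stays the lower in 49 of 51 pairs that can be ranked; single reaction energies are shifted no more than differences in this class: 0.4 kcal/mol against 0.4 kcal/mol in the median; whether the continuum model is right in itself, these counts do not say.

This pair: a change of 1.4 kcal/mol in the difference, outside the 0.8 kcal/mol that covers eight pairs in ten; the ranking is the same both times: the ethyl member lies lower in the gas phase and in the conductor-like model of toluene.

How often such an estimate holds was counted on some computed cases of the class; for further cases it may hold less often.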